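A: Start from the drawn reaction, `C[C@H:1]([C:9]#[N:5])[CH:7]=[O:3]>>[O+:3]#[C-:7].C[CH:1]=[C:9]=[NH:5]`. C1 carries the cyano group, the formyl group and one varied group: methyl in `C[C@H:1]([C:9]#[N:5])[CH:7]=[O:3]`, hydroxy in `[N:5]#[C:9][C@@H:1](O)[CH:7]=[O:3]`.
B: The change sits on a reacting atom, then. C1-C7 breaks, C7-H7 breaks and N5-H7 forms, with the reacting atoms in a ring of five.
A: The forecaster reasoned that C1 would take up the electron pair left by the departing carbonyl fragment. It thought that a hydroxy group should steady negative charge there through induction, and that its lone pair could donate into the growing cumulene. A methyl group was expected to do neither.
B: Was anything expected to work against hydroxy?
A: The forecaster argued that an attraction between the hydroxyl hydrogen and O3 could pull the reactant down, but it expected that cancellation to be incomplete.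
B: Now the energies need a convention.
A: Here the level is ωB97M-V/def2-TZVP//B3LYP-D3(BJ)/def2-SVP in the gas phase and the energies are given in electronic energy, unless something else is named; a barrier is counted from the minimum at the reactant end of the path. At this level the barrier of the hydroxy member lies 1.6 kcal/mol above that of the methyl member.
B: On the direction: the forecast that the hydroxy member would have the lower barrier does not hold: the barrier for the methyl member, 53.6 kcal/mol, is lower than that for the hydroxy member, 55.2 kcal/mol.
A: On the size: the forecast of 2.0 kcal/mol for the gap by which the hydroxy member would lie below the other came out 3.6 kcal/mol too large.
B: Next the two saddle points. How do the three bond lengths compare?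
A: A note on definitions: the bond orders are of Wiberg's kind, in the IAO basis and the charges are IAO charges, at B3LYP-D3(BJ)/def2-SVP. By the calculation, the two members are about the same in the N5-H7 distance, the C7-H7 distance, the C1-C7 distance, the charge on C7 and the charge on H7, all at the transition state.
B: And the hydrogen in flight?
A: For H7 the calculation finds that C7-H7 and N5-H7 are about equally far along at the transition state of the methyl member, and C7-H7 and N5-H7 are about equally far along at the transition state of the hydroxy member. As for position, the transition state is central in both members.
B: The varied group stands on C1. What charge sits there?
A: At this level the charge on C1 at the transition state of the hydroxy member, -0.01 e, is more positive than that at the transition state of the methyl member, -0.22 e.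
B: And on N5, the atom that receives H7?
A: The calculation gives that the charge on N5 at the transition state of the hydroxy member, -0.30 e, is more positive than that at the transition state of the methyl member, -0.33 e.
B: Where does each path end?
A: At this level the reaction energy in electronic energy between the minima at the two ends of the path at ωB97M-V/def2-TZVP//B3LYP-D3(BJ)/def2-SVP in the gas phase for the hydroxy member, 25.3 kcal/mol, is higher than that for the methyl member, 20.4 kcal/mol.
B: What comes with the lower barrier in this pair?
A: In this pair the lower barrier at ωB97M-V/def2-TZVP goes with the more negative charge on C1 at the transition state.
B: In this pair the lower barrier goes with the lower reaction energy between the minima at the two ends of the path.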